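`CC(C)(C)[C:1]12O[N:6]1[C:3](N)=[CH:8]2`

Both molecules share one bicyclic core with a tert-butyl group on C1, and they differ in the group on C3: an amino group in `CC(C)(C)[C:1]12O[N:6]1[C:3](N)=[CH:8]2` and a methyl group in `CC(C)(C)[C:1]12O[N:6]1[C:3](C)=[CH:8]2`. C1 is bonded to the ring oxygen, to N6 and to C8; N6 is bonded to that oxygen, to C1 and to C3; C3 carries a double bond to C8. The core thus holds a three-membered ring and a four-membered ring that share the edge C1-N6. The step is drawn for the amino member as `CC(C)(C)[C:1]12O[N:6]1[C:3](N)=[CH:8]2>>CC(C)(C)[c:1]1o[n:6][c:3](N)[cH:8]1`, and for the methyl member as `CC(C)(C)[C:1]12O[N:6]1[C:3](C)=[CH:8]2>>CC(C)(C)[c:1]1o[n:6][c:3](C)[cH:8]1`. C1-N6 breaks, C1-C8 rises to a double bond, C3-N6 rises to a double bond, and C3-C8 drops to a single bond. A five-membered ring remains. The group that changes sits directly on a reacting atom: C3 holds two of the four changing bonds and is adjacent to N6, one end of the breaking bond. The tert-butyl group on C1 is the same in both members.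

What does exchanging the methyl group for the amino group do to the barrier of this ring opening? How long is the breaking bond at each transition state? Where does each step end? Unless something else is named, an energy here is an electronic energy at ωB97M-V/def2-TZVP on geometries from B3LYP-D3(BJ)/def2-SVP in the gas phase, and a barrier is counted from the minimum at the reactant end of the path. From the methyl member to the amino member the barrier in electronic energy above the minimum at the reactant end of the path at ωB97M-V/def2-TZVP//B3LYP-D3(BJ)/def2-SVP in the gas phase goes down by 3.6 kcal/mol, from 24.9 kcal/mol to 21.3 kcal/mol.

The bond to examine at each saddle point is C1-N6, the one bond of the four that breaks. C1-N6 at the transition state of the methyl member, 1.91 Å, is longer than that bond at the transition state of the amino member, 1.87 Å. How far along the path do the two saddle points lie? Bond orders are Wiberg bond orders in the IAO basis, at B3LYP-D3(BJ)/def2-SVP, and the transition state is late in both members.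

Both paths run on to the products `CC(C)(C)c1cc(N)no1` and `Cc1cc(C(C)(C)C)on1`. The reaction energy in electronic energy between the minima at the two ends of the path at ωB97M-V/def2-TZVP//B3LYP-D3(BJ)/def2-SVP in the gas phase for the methyl member, -67.3 kcal/mol, is lower than that for the amino member, -64.8 kcal/mol. One further pair of barriers closes the comparison: the methyl member has a barrier for the methyl member of 23.9 kcal/mol in electronic energy above the minimum at the reactant end of the path at B3LYP-D3(BJ)/def2-SVP in the gas phase, and the amino member has a barrier for the amino member of 20.4 kcal/mol in electronic energy above the minimum at the reactant end of the path at B3LYP-D3(BJ)/def2-SVP in the gas phase.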